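How high is the barrier of this step, and which of the numbers quoted for it deserves that name?

Let us begin with the drawing, since everything else grows out of it: `O=[c:2]1[o:4][c:5](-c2ccc(-c3cccnc3)o2)[n:7][s:6]1>>O=[C:2]=[O:4].c1cncc(-c2ccc([C:5]#[N+:7][S-:6])o2)c1`. The ring on the left has five atoms. C2 carries the exocyclic oxygen and sits between O4 and S6. C5 carries a furan ring, and that furan carries a pyridine ring in turn. N7 links C5 to S6. The step drawn here, read from left to right, is a loss of carbon dioxide from a 1,3,4-oxathiazol-2-one to a nitrile sulfide. The two bonds that break are C5-O4 and S6-C2. C2 and O4 leave with the exocyclic oxygen as carbon dioxide, while C5, N7 and S6 stay on the furan as the nitrile sulfide. C2-O4 rises to a double bond, and C5-N7 rises to a triple bond.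

Now, what would one guess with no computer at hand? The forecaster reasoned that the stable carbon dioxide would nearly cancel the cost of the high-energy nitrile sulfide. It concluded that the reaction energy would be positive. The forecaster argued that breaking two ring bonds should demand strong heating. It thought the furan on C5 would ease the barrier a little.

Time to compare that with numbers. Barriers are counted from the reactant at its lowest located minimum; unless something else is named they are given in electronic energy, in the gas phase, at ωB97M-V/def2-TZVP//B3LYP-D3(BJ)/def2-SVP. The calculation finds a barrier of 43.7 kcal/mol in electronic energy above the reactant at its lowest located minimum at ωB97M-V/def2-TZVP//B3LYP-D3(BJ)/def2-SVP in the gas phase. The blind forecast of 33.0 kcal/mol for the barrier in electronic energy above the reactant at its lowest located minimum at ωB97M-V/def2-TZVP//B3LYP-D3(BJ)/def2-SVP in the gas phase came out 10.7 kcal/mol too low.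

That is the bare figure, and we can walk on from it one kind of energy at a time. Zero-point energy is the vibrational energy that a molecule retains even in its lowest state. With that term included, the climb becomes a barrier of 41.6 kcal/mol in electronic energy with zero-point energy above the reactant at its lowest located minimum at ωB97M-V/def2-TZVP//B3LYP-D3(BJ)/def2-SVP in the gas phase. Next along the way comes a barrier of 42.2 kcal/mol in enthalpy above the reactant at its lowest located minimum at ωB97M-V/def2-TZVP//B3LYP-D3(BJ)/def2-SVP in the gas phase. Moving on again, we reach a barrier of 38.9 kcal/mol in free energy (harmonic, 1 atm) above the reactant at its lowest located minimum at ωB97M-V/def2-TZVP//B3LYP-D3(BJ)/def2-SVP in the gas phase. With the low modes treated separately, the figure becomes a barrier of 40.0 kcal/mol in free energy (low modes after Grimme, 1 atm) above the reactant at its lowest located minimum at ωB97M-V/def2-TZVP//B3LYP-D3(BJ)/def2-SVP in the gas phase. The other standard state brings a barrier of 38.9 kcal/mol in free energy (harmonic, 1 M) above the reactant at its lowest located minimum at ωB97M-V/def2-TZVP//B3LYP-D3(BJ)/def2-SVP in the gas phase and a barrier of 40.0 kcal/mol in free energy (low modes after Grimme, 1 M) above the reactant at its lowest located minimum at ωB97M-V/def2-TZVP//B3LYP-D3(BJ)/def2-SVP in the gas phase.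

You should also ask where the count starts. A second zero gives a barrier of 43.7 kcal/mol in electronic energy above the minimum at the reactant end of the path at ωB97M-V/def2-TZVP//B3LYP-D3(BJ)/def2-SVP in the gas phase.

Finally, where does the step lead? The path closes with a reaction energy in electronic energy between the minima at the two ends of the path at B3LYP-D3(BJ)/def2-SVP in the gas phase that comes to 7.7 kcal/mol. We also have a reaction energy in electronic energy between the minima at the two ends of the path at ωB97M-V/def2-TZVP//B3LYP-D3(BJ)/def2-SVP in the gas phase that comes to 18.0 kcal/mol. Last comes a reaction energy in electronic energy between the separate, relaxed molecules of the two sides at ωB97M-V/def2-TZVP//B3LYP-D3(BJ)/def2-SVP in the gas phase that comes to 22.1 kcal/mol. The blind forecast of 9.0 kcal/mol for the reaction energy in electronic energy between the separate, relaxed molecules of the two sides at ωB97M-V/def2-TZVP//B3LYP-D3(BJ)/def2-SVP in the gas phase came out 13.1 kcal/mol too low.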